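What can be said about this barrier before anything is computed for this molecule? The sceptic's answer begins with the drawings, and with nothing else.

The reactant is `O[c:7]1[n:9][nH][c:4](O)[cH:2]1`. It is a ring of five atoms, three carbons and two nitrogens, with a hydroxyl group on C7 and another on C4; C2 lies between these two carbons and carries a hydrogen. N9 is bonded to C7 and to the second nitrogen, which bears a hydrogen and is itself bonded to C4. The product is `O[C:7]1=[CH:2][C:4]2(O)N[N:9]12`. What has to be known next is which atoms are newly joined. Reading the two drawings side by side, C4-N9 forms, and that is the one new bond. C4 and N9 both hold on to the nitrogen between them, so a small ring of C4, N9 and that nitrogen closes across the old one, and the product is bicyclic. C7-C2 is drawn as a double bond in the product. No bond of the reactant is cut.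

How high is the climb to such a structure? An energy means nothing until its terms are fixed: unless something else is named, an energy here is an electronic energy at ωB97M-V/def2-TZVP on geometries from B3LYP-D3(BJ)/def2-SVP in the gas phase, and a barrier is counted from the minimum at the reactant end of the path. On these terms the calculation for this molecule finds a barrier of 82.5 kcal/mol in electronic energy above the minimum at the reactant end of the path at ωB97M-V/def2-TZVP//B3LYP-D3(BJ)/def2-SVP in the gas phase. And where does the path end? The bicyclic product lies at a reaction energy of 73.4 kcal/mol in electronic energy between the minima at the two ends of the path at ωB97M-V/def2-TZVP//B3LYP-D3(BJ)/def2-SVP in the gas phase. As for where the top of the path sits, the saddle point is central.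

Now step back to the opening question. What relatives of this reaction exist, and by what are they relatives?

The class is defined by the bonds that form and change their bond order (C4-N9 forms, and C4-C2 and C7-C2 and C7-N9 change their bond order), by one reactant molecule and by the RGD1 data set, computed anew at B3LYP-D3(BJ)/def2-SVP; nothing else is shared by rule. The numbers of the class are counted over the 43 reactions of this class from the RGD1 data set that we have computed anew, each with a path of our own that joins its two ends.

What do those reactions give as an anchor? Their calculations yield a median barrier of the class of 95.5 kcal/mol in electronic energy above the minimum at the reactant end of the path. How does the spread look toward the easier end? There stands a 10th-percentile barrier of the class of 81.3 kcal/mol. And the end points of these paths? They show a median reaction energy of the class of 72.7 kcal/mol in electronic energy.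

How does such a number serve for the molecule in hand? Here, the class card's estimate of 95.5 kcal/mol for the barrier in electronic energy above the minimum at the reactant end of the path at ωB97M-V/def2-TZVP//B3LYP-D3(BJ)/def2-SVP in the gas phase, made without this reaction, came out 13.0 kcal/mol too high. How trustworthy is this way of estimating among the relatives themselves? The test yields a mean absolute error of 6.6 kcal/mol for the card's own estimate of the barrier in electronic energy (the median of the other members), each member left out in turn. Counted another way, for 23% of the members the left-out estimate lies within two kcal/mol of the calculated barrier.

The same question can be put to the geometry. How long is the forming bond at the saddle points of the relatives? They have a median C4-N9 length of 1.88 Å at the transition states of the class, with a 90th-percentile C4-N9 length of 1.91 Å. What does this reaction's own saddle point have? The optimised structure has C4-N9 at 1.79 Å at the transition state. For the length, then, the class card's estimate of 1.88 Å for C4-N9 at the transition state, made without this reaction, came out 0.09 Å too long.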